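The groups around the reacting atoms can be read from the reaction as drawn, `CC1([C@H]2[C@@](C)(/C(C(CC2)=C)=C/CC2=C(C[CH2:1][C@]3(C(OC)=O)[C@H]2CC(C)(C)CC3)C)CC[C@@H]1OC(=O)C)C.[N:6]1([O:5])C(=O)c2ccccc2C1=O>>[C@]12([C@@H](CC(C)(CC1)C)C(=C(C[CH:1]2)C)C/C=C1\C(=C)CC[C@@H]2[C@]1(C)CC[C@@H](C2(C)C)OC(=O)C)C(=O)OC.c1cccc2c1C(=O)[N:6]([OH:5])C2=O`. C1 is a ring methylene carrying H1 and one further hydrogen. One neighbour of C1 is the quaternary carbon that bears the methyl ester group. The other neighbour is a ring methylene, which is joined in turn to the methyl-bearing carbon of a ring double bond. The diene and the acetate group lie in the other half of the substrate. In the phthalimide oxyl, O5 is the oxygen with the unpaired electron; it is bonded to N6, and N6 stands between the two carbonyl groups of the imide.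

As drawn, the step is a hydrogen atom transfer to the phthalimide N-oxyl radical.

The drawing requires that C1-H1 breaks and H1-O5 forms. In the product, C1 is a radical centre with one hydrogen, and O5 carries the former H1 as a hydroxy group on N6. What are these two distances on the side where each bond exists? The reactant has C1-H1 measuring 1.09 Å at the path's start, and the product has H1-O5 at 0.98 Å at the path's end. How long are the same two bonds at the saddle point? The saddle point shows 1.21 Å for H1-O5 and 1.34 Å for C1-H1 at the transition state.

N6-O5 is drawn as a single bond on both sides. What does the calculation find for its length? The optimised structures have N6-O5 of length 1.26 Å at the reactant end, an N6-O5 distance of 1.33 Å at the transition state and an N6-O5 distance of 1.37 Å at the product end of the path.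

How high is the barrier, and where does the step finish? For the energies, the zero is the partners' complex, in gas-phase free energy (1 atm, 298 K, low modes after Grimme). The origin of both geometries and energies is a neural network potential named OrbMol v2. The potential imitates ωB97M-V with def2-TZVPD. A small network taught on like steps at the potential's target DFT level adjusted the electronic energies and left the geometries unchanged. The calculation gives the step a 19.8 kcal/mol barrier. The step also comes out with a 9.5 kcal/mol reaction energy from the first minimum to the last, the products staying together as one complex. Only one starting arrangement and conformer of the partners was followed. A hydrogen bond that is not drawn joins the former H1 to an ester oxygen (three bonds from C1) at the end. The thermal terms stem from the uncorrected potential.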